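Start with what the drawing settles: `CC[C@@:6]1([Se@:9](C)=[O:1])CCCC[CH2:7]1>>CC[C:6]1=[CH:7]CCCC1.C[Se:9][OH:1]`. C6 is a carbon of a six-membered ring; it carries an ethyl group and Se9, and Se9 carries a methyl group and the oxygen O1. C7 is the ring neighbour of C6 and holds the hydrogen H7. What has to change can be read from the two sides: H7-O1 forms, H7-C7 breaks, C6-Se9 breaks, Se9-O1 drops to a single bond, and C7-C6 rises to a double bond.

As drawn, from left to right, this step is a selenoxide syn elimination.

How high is the saddle point between these structures? And which number is meant by its barrier, when the kind of energy and the level can both be varied?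

The terms come first: energies are given in electronic energy at ωB97M-V/def2-TZVP//B3LYP-D3(BJ)/def2-SVP in the gas phase and a barrier is counted from the reactant at its lowest located minimum, unless something else is named. On these terms the calculation assigns the step a barrier of 27.5 kcal/mol at ωB97M-V/def2-TZVP//B3LYP-D3(BJ)/def2-SVP in the gas phase, in electronic energy, above the reactant at its lowest located minimum.

Is bare electronic energy the quantity that has to be known? With zero-point energy included, the step has a barrier of 24.1 kcal/mol at ωB97M-V/def2-TZVP//B3LYP-D3(BJ)/def2-SVP in the gas phase, in electronic energy with zero-point energy, above the reactant at its lowest located minimum. The enthalpy version is a barrier of 24.1 kcal/mol at ωB97M-V/def2-TZVP//B3LYP-D3(BJ)/def2-SVP in the gas phase, in enthalpy, above the reactant at its lowest located minimum.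

The free energy of activation is the difference in Gibbs free energy between the saddle point and the reactant, the quantity that enters a rate expression.

Its harmonic value comes out as a barrier of 24.2 kcal/mol at ωB97M-V/def2-TZVP//B3LYP-D3(BJ)/def2-SVP in the gas phase, in free energy (harmonic, 1 atm), above the reactant at its lowest located minimum. What does the treatment of low modes do? The answer is a barrier of 24.0 kcal/mol at ωB97M-V/def2-TZVP//B3LYP-D3(BJ)/def2-SVP in the gas phase, in free energy (low modes after Grimme, 1 atm), above the reactant at its lowest located minimum. And the standard state? The harmonic figure becomes a barrier of 24.2 kcal/mol at ωB97M-V/def2-TZVP//B3LYP-D3(BJ)/def2-SVP in the gas phase, in free energy (harmonic, 1 M), above the reactant at its lowest located minimum. With the low modes treated as before, the figure is a barrier of 24.0 kcal/mol at ωB97M-V/def2-TZVP//B3LYP-D3(BJ)/def2-SVP in the gas phase, in free energy (low modes after Grimme, 1 M), above the reactant at its lowest located minimum. At the level of the geometry, the same question has this answer: going from electronic energy to free energy (low modes after Grimme, 1 atm) at B3LYP-D3(BJ)/def2-SVP in the gas phase lowers the barrier, counted from the reactant at its lowest located minimum, by 3.5 kcal/mol.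

Now hold the structures still and change the level. What then remains of the number? In the calculation, on the geometries optimised at B3LYP-D3(BJ)/def2-SVP, the saddle point's and those of the minima on both sides, the barrier in electronic energy above the reactant at its lowest located minimum in the gas phase comes to 18.3 kcal/mol at B3LYP-D3(BJ)/def2-SVP, 21.6 kcal/mol at B3LYP-D3(BJ)/def2-TZVP, 20.9 kcal/mol at PBE0-D3(BJ)/def2-SVP, 28.1 kcal/mol at ωB97X-D/def2-TZVP and 27.5 kcal/mol at ωB97M-V/def2-TZVP.

What does a change of basis set alone do? Set against B3LYP-D3(BJ)/def2-SVP, B3LYP-D3(BJ)/def2-TZVP//B3LYP-D3(BJ)/def2-SVP raises the barrier, counted from the reactant at its lowest located minimum, by 3.3 kcal/mol; both barriers are in electronic energy in the gas phase.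

And a change of functional on the same basis set? Set against B3LYP-D3(BJ)/def2-SVP, PBE0-D3(BJ)/def2-SVP//B3LYP-D3(BJ)/def2-SVP raises the barrier, counted from the reactant at its lowest located minimum, by 2.6 kcal/mol; both barriers are in electronic energy in the gas phase.

One comparison remains: set against B3LYP-D3(BJ)/def2-SVP, ωB97X-D/def2-TZVP//B3LYP-D3(BJ)/def2-SVP raises the barrier, counted from the reactant at its lowest located minimum, by 9.8 kcal/mol; both barriers are in electronic energy in the gas phase.

Where does the step lead?

The step has a -14.5 kcal/mol reaction energy at B3LYP-D3(BJ)/def2-SVP in the gas phase, in electronic energy, between the minima at the two ends of the path.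

The path shows a -12.1 kcal/mol reaction energy at ωB97M-V/def2-TZVP//B3LYP-D3(BJ)/def2-SVP in the gas phase, in electronic energy, between the minima at the two ends of the path.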